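The ring of atoms in which the bonds change has six members at the saddle point of this reaction: `C/[CH:8]=[CH:6]/[CH:5]=[CH:7]/Cl.C[N:9]=[O:4]>>C[C@H:8]1[CH:6]=[CH:5][C@@H:7](Cl)[N:9](C)[O:4]1`.

As drawn, from left to right, this step is a hetero-Diels-Alder reaction of a diene with a heterodienophile.

What are the two molecules? The diene `C/[CH:8]=[CH:6]/[CH:5]=[CH:7]/Cl` is a chain of four carbons, with double bonds at C6-C8 and C7-C5, joined through C5-C6. A methyl group sits on C8 and a chlorine atom on C7. The heterodienophile `C[N:9]=[O:4]` carries a double bond between N9 and O4, and a methyl group sits on N9.

Which bonds change? Two bonds form: C7-N9 and C8-O4. C6-C8 drops to a single bond, and so does C7-C5. C5-C6 rises to a double bond. N9-O4 drops to a single bond.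

What is new in the product `C[C@H:8]1[CH:6]=[CH:5][C@@H:7](Cl)[N:9](C)[O:4]1`? A ring closes through the two new bonds, so C7 now bears both chlorine and N9, and C8 bears both its methyl group and O4.

Measured from the separated molecules, the two barriers share one level, B3LYP-D3(BJ)/def2-SVP, which also gave geometries and harmonic frequencies; each gas counts as ideal, 1 atm, 298.15 K; in this class two molecules meet at the saddle point. Zero-point energy, thermal enthalpy and entropy all change on the way up; the first two changes, and minus the temperature times the third, make the electronic barrier a free energy of activation. This step's barrier: 3.4 kcal/mol in electronic energy, 18.8 kcal/mol in free energy; the correction is +15.4 kcal/mol. At the saddle point the two partners travel and tumble as one body; the free motion that is lost shows in the entropy term, +14.1 kcal/mol by itself.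

630 steps of the class are counted: their median correction is +15.1 kcal/mol, and four of five run from +14.2 kcal/mol to +15.9 kcal/mol; this step's correction lies inside that range. An estimate for a further step of the class: its electronic barrier and 15.1 kcal/mol on top, give or take 0.9 kcal/mol; at least four counted steps in five bear that out. This step's own sum, 18.5 kcal/mol, misses the computed 18.8 kcal/mol by 0.3 kcal/mol: inside the margin. On the same geometries the more reliable ωB97M-V/def2-TZVP gives this step an electronic barrier of 12.7 kcal/mol.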